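How high is the barrier of the step below, and what reaction energy goes with it, at each level of theory used here?

The step is `O=C1CC[N+:5](=[CH2:1])[N-:3]1.C=CC[CH:7]=[CH2:2]>>C=CC[C@@H:7]1[CH2:1][N:5]2CCC(=O)[N:3]2[CH2:2]1`. In the left-hand molecule, `[CH2:1]=[N+:5]1CCC(=O)[N-:3]1`, a five-membered ring holds both nitrogens. N3 carries the formal negative charge and stands next to the carbonyl group. N5 carries the formal positive charge, and a methylene end, C1, sits on it by a double bond. In the alkene partner, `C=CC[CH:7]=[CH2:2]`, C7 bears the allyl group and C2 is a bare methylene end. The alkene at the far end of that allyl group shows no change of bonds in the drawing. The step drawn here, read from left to right, is a 1,3-dipolar cycloaddition of an azomethine imine to an alkene.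

Two bonds form, C1-C7 and N3-C2. C1-N5 drops to a single bond, and C7-C2 drops to a single bond. The product, `C=CC[C@@H:7]1[CH2:1][N:5]2CCC(=O)[N:3]2[CH2:2]1`, then holds two five-membered rings that share both nitrogens, with the allyl group on C7.

The saddle point has the exo shape, with allyl as the reference group. It and the minima on both sides were optimised at B3LYP-D3(BJ)/def2-SVP, and every other level is a single point on those geometries. What does the dispersion term do to the barrier? What does a move to M06-2X/6-311+G(d,p) do? How high is the barrier at each level?

For the energies, unless the sentence names something else, read every energy as electronic energy at B3LYP-D3(BJ)/def2-SVP in the gas phase and every barrier as measured from the separated molecules.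

Beginning with the dispersion term, at B3LYP-D3(BJ)/def2-SVP, in electronic energy, the D3(BJ) dispersion term lowers the barrier, counted from the separated molecules, by 8.1 kcal/mol. Among the single points with a different method, with B3LYP-D3(BJ)/def2-SVP as the reference, M06-2X/6-311+G(d,p)//B3LYP-D3(BJ)/def2-SVP gives a barrier, counted from the separated molecules, that is 2.8 kcal/mol higher, in electronic energy in the gas phase.

As for the barriers themselves, on the geometries optimised at B3LYP-D3(BJ)/def2-SVP, the saddle point's and those of the minima on both sides, the barrier in electronic energy above the separated molecules in the gas phase comes to 6.3 kcal/mol at B3LYP-D3(BJ)/def2-SVP, 14.4 kcal/mol at B3LYP/def2-SVP, 9.1 kcal/mol at M06-2X/6-311+G(d,p) and 7.3 kcal/mol at M06-2X/6-31G(d).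

Now the reaction energies, in the same order of levels. Going from the reactants to the product, the calculation arrives at a -43.6 kcal/mol reaction energy between the separate, relaxed molecules of the two sides, in electronic energy at B3LYP-D3(BJ)/def2-SVP in the gas phase. The first single point gives a -36.5 kcal/mol reaction energy between the separate, relaxed molecules of the two sides, in electronic energy at B3LYP/def2-SVP//B3LYP-D3(BJ)/def2-SVP in the gas phase. The next one gives a -45.5 kcal/mol reaction energy between the separate, relaxed molecules of the two sides, in electronic energy at M06-2X/6-311+G(d,p)//B3LYP-D3(BJ)/def2-SVP in the gas phase. The final one gives a -49.5 kcal/mol reaction energy between the separate, relaxed molecules of the two sides, in electronic energy at M06-2X/6-31G(d)//B3LYP-D3(BJ)/def2-SVP in the gas phase.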